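`C/[N+:3]([CH2-:9])=[CH:6]\C#N.C[C:2]#[C:5]Br`

On seeing the structures, the forecaster thought of a cycloaddition of a very reactive dipole onto an alkyne. The forecaster reasoned that the bare methylene end C9 should be the more nucleophilic terminus of the dipole. The forecaster argued that the cyano group on C6 would spread negative charge toward that carbon and make it the less reactive end. The contact from C9 to the methyl-bearing alkyne carbon was therefore expected to be the shorter of the two at the saddle point, and the contact from C6 to the bromine-bearing carbon was expected to be the longer one. On the barrier, the forecaster reasoned that alkynes should react less readily than the corresponding alkenes. The forecaster thought that the bromine and methyl substituents would add some resistance, while the reactivity of the dipole was expected to keep the climb within reach. The forecaster assumed a strongly exothermic ring closure, so the saddle point should lie early, with the new contacts still long and the shape of the dipole expected to be only slightly perturbed.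

The drawn structures fix the bookkeeping. In the naming used from here on, partner A is `[CH2-:9]/[N+:3](C)=[CH:6]/C#N`, which bears N3, C6 and C9, and partner B is `C[C:2]#[C:5]Br`, which bears C2 and C5. The whole change is `C/[N+:3]([CH2-:9])=[CH:6]\C#N.C[C:2]#[C:5]Br>>C[N:3]1[CH2:9][C:2](C)=[C:5](Br)[C@H:6]1C#N`. Two bonds form, C6-C5 and C9-C2, and they close a five-membered ring in the product `C[C:2]1=[C:5](Br)[C@@H:6](C#N)[N:3](C)[CH2:9]1`. In that ring the nitrogen carries a methyl group and stands between the methylene carbon and the carbon that bears the cyano group. The former triple bond C5-C2 drops to a double bond, and the double bond N3-C6 drops to a single bond.

The geometry of the saddle point comes next. On the side of the cyano group, the optimised structure has C6-C5 measuring 2.51 Å at the transition state, and the forecast of 2.42 Å for C6-C5 was 0.09 Å too short, which counts as a hit. At the methylene end the same structure shows C9-C2 measuring 2.46 Å. For this second contact, the forecast of 2.22 Å for C9-C2 was 0.24 Å too short. For scale, the closed ring has C6-C5 measuring 1.52 Å at the product end of the path and C9-C2 measuring 1.51 Å.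

The energies need a convention: barriers are counted from the separated molecules; unless something else is named they are given in electronic energy with zero-point energy, in the gas phase, at ωB97M-V/def2-TZVP//B3LYP-D3(BJ)/def2-SVP. Splitting the electronic barrier into its parts, the calculation asks for 5.0 kcal/mol of electronic energy to distort partner A into its transition-state shape at B3LYP-D3(BJ)/def2-SVP in the gas phase. The alkyne needs 9.6 kcal/mol of electronic energy to distort partner B into its transition-state shape at B3LYP-D3(BJ)/def2-SVP in the gas phase. Against these costs stands an electronic interaction energy of -12.9 kcal/mol between the two distorted partners at the transition state at B3LYP-D3(BJ)/def2-SVP in the gas phase. What remains is a barrier of 1.6 kcal/mol in electronic energy above the separated molecules at B3LYP-D3(BJ)/def2-SVP in the gas phase. The ring closure itself has a reaction energy in electronic energy with zero-point energy between the separate, relaxed molecules of the two sides at ωB97M-V/def2-TZVP//B3LYP-D3(BJ)/def2-SVP in the gas phase that comes to -78.6 kcal/mol. The height of the saddle point comes out as a barrier of 5.4 kcal/mol in electronic energy with zero-point energy above the separated molecules at ωB97M-V/def2-TZVP//B3LYP-D3(BJ)/def2-SVP in the gas phase; the blind forecast of 12.0 kcal/mol for the barrier in electronic energy with zero-point energy above the separated molecules at ωB97M-V/def2-TZVP//B3LYP-D3(BJ)/def2-SVP in the gas phase was 6.6 kcal/mol too high.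

How far have the bonds come at that point? As a convention, the charges are IAO charges and the bond orders are of Wiberg's kind, in the IAO basis, at B3LYP-D3(BJ)/def2-SVP. In these terms C6-C5 has covered 19% of the way to its product bond order at the transition state, and C9-C2 has covered 20% of the way to its product bond order. The alkyne bond keeps a bond order of 2.55 for C5-C2. Electron density has moved between the molecules as well: partner A has given up 0.12 e of charge at the transition state. On the position of the saddle point along the path, the blind forecast that the transition state would be early holds: the transition state is early.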